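`N#Cc1cccc(/[CH:6]=[CH:8]\[CH:4]=[CH:1]/[CH:5]=[CH2:2])c1`

As drawn, the two ends of the chain carry different groups: C6 bears an aryl ring with a cyano group meta to the point of attachment, and C2 is a bare methylene end. The chain that links them runs through C8, C4, C1 and C5 and holds three double bonds in a row. The step reads `N#Cc1cccc(/[CH:6]=[CH:8]\[CH:4]=[CH:1]/[CH:5]=[CH2:2])c1>>N#Cc1cccc([C@@H:6]2[CH2:2][CH:5]=[CH:1][CH:4]=[CH:8]2)c1`. The new bond is C2-C6. C5-C1 and C4-C8 rise to double bonds, while C2-C5, C1-C4 and C8-C6 drop to single bonds. The drawn product holds a six-membered carbon ring, and the aryl ring stays attached to it as a substituent.

As drawn, from left to right, this step is a 6 pi electrocyclic ring closure.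

The forecaster reasoned that the cost of the step would lie in bringing the two ends together and in losing conjugation along the way. It thought that cyclic delocalization would pay back part of that cost. The forecaster argued that the aryl ring would give up its conjugation with the triene, and that this would add to the barrier. It also expected the aryl group to add to the barrier as it swung through the ring-closing motion. The forecaster expected a barrier somewhat above that of the bare triene. Trading a pi bond for a sigma bond should release energy, and the lost aryl conjugation should moderate that gain. The forecaster expected a clearly downhill step.

For the energies that come next, unless the sentence names something else, read every energy as electronic energy at ωB97M-V/def2-TZVP on geometries from B3LYP-D3(BJ)/def2-SVP in the gas phase and every barrier as measured from the reactant at its lowest located minimum. In the calculation the ring closure faces a 32.3 kcal/mol barrier at ωB97M-V/def2-TZVP//B3LYP-D3(BJ)/def2-SVP in the gas phase, in electronic energy, above the reactant at its lowest located minimum. The blind forecast of 29.0 kcal/mol for the barrier in electronic energy above the reactant at its lowest located minimum at ωB97M-V/def2-TZVP//B3LYP-D3(BJ)/def2-SVP in the gas phase came out 3.3 kcal/mol too low.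

With zero-point energy the calculation has a 31.7 kcal/mol barrier at ωB97M-V/def2-TZVP//B3LYP-D3(BJ)/def2-SVP in the gas phase, in electronic energy with zero-point energy, above the reactant at its lowest located minimum. Enthalpy comes next, with a 31.0 kcal/mol barrier at ωB97M-V/def2-TZVP//B3LYP-D3(BJ)/def2-SVP in the gas phase, in enthalpy, above the reactant at its lowest located minimum. The harmonic treatment of free energy brings a 33.0 kcal/mol barrier at ωB97M-V/def2-TZVP//B3LYP-D3(BJ)/def2-SVP in the gas phase, in free energy (harmonic, 1 atm), above the reactant at its lowest located minimum. The treatment of low modes after Grimme gives each vibration an entropy between that of a harmonic oscillator and that of a free rotor, the softer the vibration the closer to the rotor, while zero-point energy and enthalpy stay harmonic. That treatment yields a 32.7 kcal/mol barrier at ωB97M-V/def2-TZVP//B3LYP-D3(BJ)/def2-SVP in the gas phase, in free energy (low modes after Grimme, 1 atm), above the reactant at its lowest located minimum. The molar standard state gives a 33.0 kcal/mol barrier at ωB97M-V/def2-TZVP//B3LYP-D3(BJ)/def2-SVP in the gas phase, in free energy (harmonic, 1 M), above the reactant at its lowest located minimum. With the low modes treated in the same way, it gives a 32.7 kcal/mol barrier at ωB97M-V/def2-TZVP//B3LYP-D3(BJ)/def2-SVP in the gas phase, in free energy (low modes after Grimme, 1 M), above the reactant at its lowest located minimum.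

The path ends at a reaction energy of -25.1 kcal/mol at ωB97M-V/def2-TZVP//B3LYP-D3(BJ)/def2-SVP in the gas phase, in electronic energy, between the minima at the two ends of the path. The geometry method yields a reaction energy of -20.3 kcal/mol at B3LYP-D3(BJ)/def2-SVP in the gas phase, in electronic energy, between the minima at the two ends of the path. The step also has a reaction energy of -18.5 kcal/mol at ωB97M-V/def2-TZVP//B3LYP-D3(BJ)/def2-SVP in the gas phase, in electronic energy, between the reactant and the product, each at its lowest located minimum. The blind forecast of -13.0 kcal/mol for the reaction energy in electronic energy between the reactant and the product, each at its lowest located minimum at ωB97M-V/def2-TZVP//B3LYP-D3(BJ)/def2-SVP in the gas phase came out 5.5 kcal/mol too high.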